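In `[BH3-:1][NH3+:6].Fc1cccc(C[CH:8]=[O:2])c1>>[BH2:1][NH2:6].Fc1cccc(C[CH2:8][OH:2])c1`, the reacting atoms sit in two molecules. In `[BH3-:1][NH3+:6]`, boron B1 is joined to nitrogen N6 and each of these atoms carries three hydrogens; B1 bears the formal negative charge and N6 the formal positive one. In `[O:2]=[CH:8]Cc1cccc(F)c1`, the carbonyl carbon C8 carries one hydrogen, a double bond to O2 and a methylene group, and that methylene group links C8 to a six-membered benzene ring with a fluorine at the meta position. The step drawn here, read from left to right, is a transfer of two hydrogens from an amine borane to a carbonyl group. The two hydrogens that change partners are named here for the atoms they start on: H6 stands on N6 and H1 stands on B1. The other two hydrogens on each of B1 and N6 stay in place. The H6-N6 bond breaks and the new H6-O2 bond forms, which passes H6 from nitrogen to oxygen. The B1-H1 bond breaks and the new H1-C8 bond forms, which passes H1 from boron to carbon. Two bonds thus form and two break. The C8-O2 bond drops to a single bond. The bond between B1 and N6 is drawn single on both sides of the arrow. The fluorine, the benzene ring and the methylene group lie outside the list of changing bonds. New in `[OH:2][CH2:8]Cc1cccc(F)c1` are the hydroxyl group at O2 and the second hydrogen on C8, while `[BH2:1][NH2:6]` has two hydrogens on each of B1 and N6 and carries no formal charges. Geometries from B3LYP-D3(BJ)/def2-SVP; on them electronic energies in the gas phase, barriers from the complex of the two partners. Counted from the separated molecules this step's barrier at B3LYP-D3(BJ)/def2-SVP is negative, -5.5 kcal/mol: the two first bind to a complex 14.7 kcal/mol below them, and the saddle point still lies below where they started; so the barriers here count from that complex. Keep basis-set superposition in mind: with a double-zeta basis, partners that sit close use each other's basis functions, so the complex and the saddle point both come out a few kcal/mol too low relative to the separated molecules. This step's barrier is 9.2 kcal/mol at B3LYP-D3(BJ)/def2-SVP and 10.8 kcal/mol at B3LYP-D3(BJ)/def2-TZVP: it moves by +1.6 kcal/mol. That move has a median of +1.4 kcal/mol in its class (155 steps computed alike) and runs from +0.7 kcal/mol to +1.9 kcal/mol in eight of ten: this step lies inside that span. What to allow for on a next step of this class computed alike: 0.7 kcal/mol around the barrier at B3LYP-D3(BJ)/def2-SVP with the class's median added, as in eight of ten or more of these steps. For this step the sum is 10.6 kcal/mol and the barrier at B3LYP-D3(BJ)/def2-TZVP 10.8 kcal/mol: 0.2 kcal/mol apart, within the allowance; taken as it is, the barrier at B3LYP-D3(BJ)/def2-SVP misses that at B3LYP-D3(BJ)/def2-TZVP by 1.6 kcal/mol; this step is one of the 155 steps counted.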